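`[Rh+2:4]<-1<-2<-3<-4([O:2]C(=[O:5])C(C)(C)C)(<-[cH-]5[cH]4[cH]1[cH]2[cH]53)<-[n:3]1c(-c2[cH:1]ccnc2)cc(-c2ccc(cc2)O)cc1-c1cccc(c1)Cl`

Let us begin with what stays put: on both sides of the step the plain five-membered ring sits on Rh4, N3 stays on Rh4, and the chlorophenyl and hydroxyphenyl groups ride untouched on the central pyridine ring. Here is the step on our board: `[Rh+2:4]<-1<-2<-3<-4([O:2]C(=[O:5])C(C)(C)C)(<-[cH-]5[cH]4[cH]1[cH]2[cH]53)<-[n:3]1c(-c2[cH:1]ccnc2)cc(-c2ccc(cc2)O)cc1-c1cccc(c1)Cl>>[Rh+2:4]<-1<-2<-3<-4<-5(<-[cH]6[cH-]1[cH]2[cH]4[cH]36)(<-[O:2]=C([OH:5])C(C)(C)C)[c:1]1c(-c2[n:3]5c(-c3cccc(c3)Cl)cc(c2)-c2ccc(O)cc2)cncc1`. The step is a carbon-hydrogen cleavage at rhodium in which a bound carboxylate takes the hydrogen. Arrows in the drawing mark ligand atoms that lend electrons to the metal, and arrows from neighbouring carbons stand together for one side-on hold. A neural network potential named OrbMol v2 provided both geometries and energies. The ligands of Rh4 at the start include cyclopentadienyl and pivalate. We mark O2 on Rh4 and O5 at the carbonyl end of the same pivalate, with H1 on C1 of the outer pyridine ring. Though it is not drawn, at the start C1 is in contact with Rh4. In the drawing Rh4-C1 and H1-O5 form while C1-H1 breaks. The complex is a singly charged cation, treated without a counterion.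

Given the kind of step, the drawing and a short note on the start, and no number, the forecaster read the start as a preorganised minimum, with the cost of opening the carboxylate and turning the aryl ring largely paid already, leaving mainly the passage of the proton across a six-membered arrangement. It judged the barrier modest, helped by the unsubstituted ring, which left the metal electrophilic and open, by pivalate as a fairly strong internal base, and by the electron-poor pyridine ring, which made H1 relatively acidic. Some strain from the twist toward the five-membered metallacycle counted against this, and it placed the ring nitrogen too far off to interfere. For the overall change it weighed the strong metal to aryl bond, strengthened by the electron-poor carbon, and the acid still held through its carbonyl oxygen against the lost charge-stabilised bond between carboxylate and cation, and it settled on slightly downhill. It pictured a fairly central, metal-assisted saddle point, with Rh4-C1 already near its final length and C1-H1 well stretched, the proton roughly shared between C1 and O5.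

Now we turn to the calculation and follow the atoms around the metal. Rh4-C1 goes from 2.63 Å at the start to 2.23 Å in the transition structure and to 2.01 Å at the end. The forecast of 2.15 Å for Rh4-C1 at the saddle ended up 0.08 Å too short. C1-H1 goes from 1.08 Å at the start to 1.28 Å at the saddle point. The forecast of 1.35 Å for C1-H1 at the saddle lay 0.07 Å too long. At the transition state H1-O5 is 1.41 Å, at the end 0.98 Å. The angle C1-H1-O5 measures 160° at the saddle, and the angle O2-Rh4-C1 is 101° in the transition structure. Rh4-O2 goes from 2.03 Å at the start to 2.07 Å at the transition state and to 2.14 Å at the end. The angle N3-Rh4-C1 is 79° at the transition state and 79° at the end.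

We move on to the energies. OrbMol v2 was fitted to ωB97M-V/def2-TZVPD; a small network trained at this level on similar steps corrected its electronic energies. The electronic energies contain no zero-point energy, and a hydrogen moves in this step. Counting starts at the first minimum, in gas-phase electronic energy. We count a climb of 10.1 kcal/mol to the saddle point. The barrier rests on a single initial conformer. The forecast of 11.0 kcal/mol for the barrier turned out 0.9 kcal/mol too high. The barrier is counted from the form with one free carboxylate arm, not from the chelate. The end lies 12.8 kcal/mol below the start, and the end faces a return barrier of 22.9 kcal/mol. On the end minus the start the forecaster named -4.0 kcal/mol, which is 8.8 kcal/mol too high. The earlier and later steps of the cycle were not computed.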